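Let us start with what the forecaster could see: the drawn structures, the bonds that change, the level and the medium. It could see no number of the calculation, neither an energy nor a length. On the board we write the step as drawn: `Cc1cc(-c2n[nH]c(-c3ccnc([S@:2]([CH2:9][CH:7]=[CH2:5])=[O:4])c3)n2)ccn1>>n1c(cc(cc1)-c1nc([nH]n1)-c1ccnc(c1)[S:2][O:4][CH2:5][CH:7]=[CH2:9])C`

The reaction is a [2,3]-sigmatropic shift of an allyl sulfoxide.

Let us read the drawing. In the reactant S2 carries O4, the pyridine ring and the allyl chain, bonded through C9. In the product S2 keeps O4 and the ring, and O4 carries the allyl chain through C5. So C5-O4 forms and C9-S2 breaks. C7-C9 becomes double, C5-C7 drops to a single bond, and S2-O4 becomes a single bond. The triazole and methylpyridine rings are drawn the same on both sides.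

What would somebody with only this drawing say about the barrier and the two long bonds? The forecaster reasoned that the pyridine ring on S2 would withdraw electron density from sulfur. It thought that this pull should stabilise the divalent sulfur of the product slightly. The forecaster assumed that the bare allyl chain would add no effect at C5 or C9. It judged the two remote rings to be spectators. The forecaster expected a small lowering of the barrier from the ring on sulfur. It expected the transition state to lie somewhat toward the product. The forecaster pictured C9-S2 as strongly stretched there. It pictured C5-O4 as long but well developed.

Let us now turn to the calculation.

The origin of the coordinates and energies is a neural network potential, OrbMol v2.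

Values are gas-phase electronic energy, measured from the minimum on the reactant side, if nothing else is said.

What does the step give overall? We find a reaction energy of -1.4 kcal/mol between the path's two minima. And how high is the climb? The calculation arrives at a barrier that comes to 24.3 kcal/mol. The blind guess of 20.0 kcal/mol for the barrier came out 4.3 kcal/mol too low. The path was traced from a single initial conformer.

Now the bonds at the saddle point. GFN2-xTB provided the Wiberg bond orders. Among the three bonds that are drawn on both sides, we read a bond order of 1.60 for S2-O4 in the transition state, a bond order of 1.49 for C7-C9 and a bond order of 1.46 for C5-C7.

The carbon-sulfur bond comes next, with a bond order of 0.36 for C9-S2. Its two lengths are C9-S2 measuring 1.83 Å at the path's start and C9-S2 measuring 2.43 Å at the saddle. The forecast of 2.35 Å for C9-S2 turned out 0.08 Å too short.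

The carbon-oxygen bond shows a bond order of 0.33 for C5-O4, and its two lengths are C5-O4 measuring 1.45 Å at the end of the path and C5-O4 measuring 2.03 Å at the saddle point. The guess of 2.15 Å for C5-O4 proved 0.12 Å too long. The potential was fitted to ωB97M-V/def2-TZVPD. The energy of the saddle point was lowered by three tenths of a kcal/mol, a correction fitted to DFT on steps of this kind. The sign of the gas-phase reaction energy is no guide to solution, where an allylic sulfoxide is as a rule favoured over its sulfenate, though less so with an electron-poor ring on sulfur.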